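The forecaster could see the two reactants, `C[N:5]1CN(O)[C:4]1=O` and `[CH:1]#[CH:9]`, the product `C[N:5]1CN(O)[C:4](=O)[CH:1]=[CH:9]1`, and which bonds change between them. It could see no geometry of the saddle point, no bond order, no charge and no energy. The drawn structures alone say this much. The reactant ring has four members, and in it N5, which carries the methyl group, is bonded to the carbonyl carbon C4. The second ring nitrogen carries the hydroxyl group and is also bonded to C4. In the product the two carbons of the alkyne stand between C4 and N5, so the ring has six members. C4-C1 forms, N5-C9 forms, and N5-C4 breaks. The triple bond C9-C1 drops to a double bond. The four reacting atoms, C4, C1, C9 and N5, form a ring of four atoms at the transition state.

The forecaster reasoned that opening the small ring and placing the new double bond next to the carbonyl group should put the product below the reactants. It expected a four-centre arrangement to be costly all the same, because the orbitals of the breaking bond and of the alkyne would overlap poorly there. The forecaster thought that C4 would act as the electrophilic site owing to its carbonyl group. It reasoned that N5 could become a nucleophile only once its lone pair was released from that carbonyl group. The forecaster judged the alkyne carbons to have no marked polar character of either kind. It therefore expected the contact at C4 to be the tighter of the two new contacts, and it guessed that the contact at N5 would be the wider one. The forecaster held that the hydroxyl-bearing nitrogen and the methyl group would be spectators. Weighing the release of the small ring against the poor overlap, the forecaster expected a barrier of intermediate height, and it expected a transition state of central character between the two sides.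

The geometry comes next. At the saddle point the calculation gives 1.89 Å for C4-C1 and 2.12 Å for N5-C9 and 1.54 Å for N5-C4 at the transition state. For what follows, bond orders are Wiberg bond orders in the IAO basis and charges are IAO charges, at B3LYP-D3(BJ)/def2-SVP on the data set's geometries. The calculation finds C4-C1 with a bond order of 0.45 at the transition state and N5-C9 with a bond order of 0.32, beside N5-C4 with a bond order of 0.80. The former triple bond appears as C9-C1 with a bond order of 2.34. On how far each bond has come: C4-C1 has made 44% of its change in bond order, and N5-C9 has made 29% of its change in bond order. For the ring bond that opens, N5-C4 has made 28% of its change in bond order. Over the set, the three forming and breaking bonds have made 33% of their change in bond order on average. The charges at the two ring atoms come out as C4 with a charge of 0.48 e and N5 with a charge of -0.23 e, and those at the alkyne carbons as C1 with a charge of -0.22 e and C9 with a charge of -0.06 e.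

The remaining question is how high the saddle point stands, and a convention is needed: unless something else is named, an energy here is an electronic energy at B3LYP-D3/TZVP in the gas phase, and a barrier is counted from the separate reactants, each as the data set optimised it on its own. The energies are the RGD1 data set's own, at B3LYP-D3/TZVP; the set assigned the saddle point to this reaction with a trained classifier and reports no path followed from it at a DFT level; bond orders and charges are ours, at B3LYP-D3(BJ)/def2-SVP on the data set's geometries. The calculation gives a 49.1 kcal/mol barrier in electronic energy at B3LYP-D3/TZVP in the gas phase (above the separate reactants, each as the data set optimised it on its own). For the step as a whole it gives a reaction energy of -62.1 kcal/mol in electronic energy at B3LYP-D3/TZVP in the gas phase (between the molecules of the two sides, each as the data set optimised it on its own). The way back from the six-membered ring faces a reverse barrier of 111.2 kcal/mol in electronic energy at B3LYP-D3/TZVP in the gas phase (above the product as the data set optimised it on its own).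

The verdicts are taken item by item. On the height: the blind forecast of 38.0 kcal/mol for the barrier in electronic energy at B3LYP-D3/TZVP in the gas phase (above the separate reactants, each as the data set optimised it on its own) came out 11.1 kcal/mol too low. On the character of the saddle point: the blind forecast that the transition state would be central does not hold: the saddle point is early. On the carbon-carbon contact: the blind forecast of 2.05 Å for C4-C1 at the transition state came out 0.16 Å too long. On the nitrogen-carbon contact: the forecast of 2.25 Å for N5-C9 came out 0.13 Å too long, which counts as a hit.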